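Reactant end of the path, no bond changed yet. The step as drawn: `N#Cc1cccc(-[c:10]2[n:7][n:6][cH:11][n:5][n:3]2)c1.CO[C:2]#[CH:4]>>CO[C:2]1=[CH:4][C@H:11]2[N:6]=[N:7][C@:10]1(c1cccc(C#N)c1)[N:3]=[N:5]2`.

The step drawn here, read from left to right, is a Diels-Alder reaction of an azine with an alkyne.

What each partner brings. One molecule is a six-membered ring of four nitrogens and two carbons. Going round it: C10, N7, N6, C11, N5, N3, and back to C10. So C10 and C11 stand across the ring from each other, with the N7-N6 link on one side and the N3-N5 link on the other. C10 carries the aryl ring with the cyano group; C11 carries a hydrogen. The other molecule is a short alkyne: C2 and C4 share a triple bond, C2 carries the methoxy group and C4 a hydrogen.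

Now the product as drawn. Two bonds form: C10-C2 and C11-C4. C10 and C11 end up joined by three bridges: C2-C4, N7-N6 and N3-N5. C2-C4 is a double bond there, still with the methoxy group on C2. N3-N5 rises to a double bond, and so does N7-N6. C10-N3, C10-N7, N5-C11 and N6-C11 are drawn as single bonds in the product. C10 now has four neighbours: C2, N7, N3 and the aryl ring. C11 has C4, N6, N5 and its hydrogen.

Conventions for these notes. Unless something else is named, an energy here is an electronic energy at B3LYP-D3(BJ)/def2-SVP in the gas phase and a barrier is counted from the complex of the two partners. The bond orders are of Wiberg's kind, in the IAO basis and the charges are IAO charges.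

Where does the transition state lie? The transition state comes at 34% of the stretch of the path in which the bonds change. The atoms to watch there are C10 and C2, then C11 and C4. 34% into the stretch of the path in which the bonds change, the electronic energy at B3LYP-D3(BJ)/def2-SVP in the gas phase stands at 18.7 kcal/mol above the complex of the two partners; C10-C2 is 2.59 Å long (bond order 0.15), C11-C4 is 1.95 Å long (0.46).

How high is that climb? The calculation gives a barrier of 18.7 kcal/mol at B3LYP-D3(BJ)/def2-SVP in the gas phase, in electronic energy, above the complex of the two partners. Beside it stands a barrier of 22.5 kcal/mol at ωB97M-V/def2-TZVP//B3LYP-D3(BJ)/def2-SVP in the gas phase, in electronic energy, above the complex of the two partners.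

Which of the two new bonds has come further at the transition state? At the transition state, C10-C2 is less advanced than C11-C4.

How far have the two forming bonds come there? At the transition state the two forming bonds stand, on average, at 29% of their change in bond order; under 40% counts as early and over 60% as late, so it is early; the per cent of the stretch measures something else, the place on the way.

Do C10-C2 and C11-C4 change together or one after the other? Along the path C10-C2 lags behind C11-C4. Per bond, C11-C4 has made half of its change by 37% of the stretch of the path in which the bonds change, and C10-C2 has made half of its change by 69% of that stretch. The path has a single stage.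

Next stop: C10-C2 and C11-C4 once more. 74% into the stretch of the path in which the bonds change, the electronic energy at B3LYP-D3(BJ)/def2-SVP in the gas phase stands at 3.2 kcal/mol below the complex of the two partners; C10-C2 is 2.04 Å long (bond order 0.57), C11-C4 is 1.56 Å long (0.94). At 74% of that stretch the path is not yet at its end: the energy there lies 28.7 kcal/mol above the minimum at the product end of the path. The step as a whole carries a -31.9 kcal/mol reaction energy at B3LYP-D3(BJ)/def2-SVP in the gas phase, in electronic energy, between the minima at the two ends of the path.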